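The question is which bonds change in `c1cc(ccc1C(=O)Nc1nc(-c2c(O)cc(cc2)O)cs1)-[c:5]1[n:2][n:6][c:3](C)[n:10][n:11]1.[CH2:1]=[CH:7]OC>>C(=O)(c1ccc([C@@:5]23[N:2]=[N:6][C@@:3](C)([C@H:7]([CH2:1]2)OC)[N:10]=[N:11]3)cc1)Nc1scc(n1)-c1c(cc(O)cc1)O`, what the transition state looks like and how high the barrier is.

The substrate holds a six-membered ring of two carbons and four nitrogens. In that ring, C3 bears a methyl group, and C5 bears a phenyl ring that carries an amide group at its para position. The methyl vinyl ether carries its methoxy group on C7, and C1 is its unsubstituted methylene end. Between the partners, C5-C1 and C3-C7 form, so the aryl-bearing carbon bonds to the methylene end and the methyl-bearing carbon bonds to the methoxy-bearing carbon. C1-C7 falls to a single bond. The ring bonds C3-N10, C3-N6, N11-C5 and C5-N2 drop to single bonds, while N10-N11 and N2-N6 rise to double bonds. This is a cycloaddition of an alkene to a tetrazine, as far as the bicycle that still holds nitrogen.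

C3 and C5 carry different groups, and so do C7 and C1. Do the two new bonds have the same length at the saddle point? What are their bond orders, and what are those of the ring bonds? Which partner gives up charge? In what comes next, the charges and the Wiberg bond orders were taken from GFN2-xTB. Behind both energies and geometries stands OrbMol v2, which is a neural network potential. The potential was built to copy ωB97M-V with def2-TZVPD. Geometries and energies both include a correction from a small network trained on like steps at the potential's target DFT level.

C5-C1 in the transition structure, 2.00 Å, is shorter than C3-C7, 2.21 Å. Beside these stand C5-C1 at 1.55 Å at the path's product end and C3-C7 at 1.56 Å at the path's end. The saddle point has a C5-C1 bond order of 0.41 in the transition state and a C3-C7 bond order of 0.25, with a C1-C7 bond order of 1.43 in the alkene unit. Around C5 the ring has an N11-C5 bond order of 1.17 and a C5-N2 bond order of 1.19. Around C3 it has a C3-N10 bond order of 1.24 and a C3-N6 bond order of 1.25. The two nitrogen pairs show an N10-N11 bond order of 1.56 and an N2-N6 bond order of 1.54.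

On the question of charge, the methyl vinyl ether has given up electron density at the transition state, and the substrate has taken up electron density at the transition state.

How high does the barrier lie, and where does the step finish? As for the energies, gas-phase electronic energy is meant, measured from the complex of the two partners. The computation gives a 21.4 kcal/mol barrier. For the step as a whole, it gives a reaction energy of -10.4 kcal/mol, from the first minimum to the last. A single conformer and arrangement of the partners was followed, and a lower one is not ruled out.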